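`COC(=O)C[N+:8]([B-:4](F)(F)[CH2:2][CH:7]=[CH2:9])=[CH2:3]>>COC(=O)C[N:8]([B:4](F)F)[CH2:3][CH2:9][CH:7]=[CH2:2]`

`CC(C)[N+:8]([B-:4](F)(F)[CH2:2][CH:7]=[CH2:9])=[CH2:3]>>CC(C)[N:8]([B:4](F)F)[CH2:3][CH2:9][CH:7]=[CH2:2]`

The two reactions drawn here belong to one class: read from left to right, each is a transfer of the allyl group from boron to the imine carbon within the adduct of an allylborane with an imine, over a ring of six, giving an aminoborane.

Same in both: boron B4 carries two fluorines and an allyl group, attached through C2, with C7 and C9 as the rest of that chain. B4 is also bonded to the imine nitrogen N8. N8 is doubly bonded to the methylene carbon C3 and has one further substituent, the only group that differs. As drawn, N8 has a positive formal charge and B4 a negative one. The drawn bond changes are the same in both reactions: C9-C3 forms and C2-B4 breaks. Also, C7-C2 rises to a double bond, C9-C7 drops to a single bond and N8-C3 drops to a single bond. The changed group sits directly on N8, the atom between B4 and C3. In the (methoxycarbonyl)methyl member it is a methylene carbon bearing a methyl ester; in the isopropyl member it is a carbon bearing two methyl groups. Each product is neutral: N8 keeps its group and B4 with two fluorines, and also holds C3, the start of a four-carbon chain running through C9 and C7 to C2, with a terminal double bond between C7 and C2.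

No lower barrier is named where the two lie within 1.0 kcal/mol; the geometries come from B3LYP-D3(BJ)/def2-SVP for both levels; either member's barrier starts from the reactant at its lowest located minimum; electronic energy and the gas phase apply to every barrier here. The members are compared by their boat transition states, and the chair ones are left out.

The barriers at B3LYP/def2-SVP are 12.9 kcal/mol for the (methoxycarbonyl)methyl member and 14.7 kcal/mol for the isopropyl member; between the two lies a gap of 1.8 kcal/mol, the (methoxycarbonyl)methyl member being the lower.

At B3LYP-D3(BJ)/def2-SVP the calculation gives 10.6 kcal/mol for the (methoxycarbonyl)methyl member and 12.5 kcal/mol for the isopropyl member: the (methoxycarbonyl)methyl member has the lower barrier, by 1.9 kcal/mol.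

With the change of level the (methoxycarbonyl)methyl member's barrier moves by -2.3 kcal/mol and the isopropyl member's by -2.2 kcal/mol; the gap, the isopropyl member's barrier less the (methoxycarbonyl)methyl member's, goes from +1.8 kcal/mol to +1.9 kcal/mol: a move of 0.1 kcal/mol.

For the 182 pairs counted in this class, which 134 reactions make up, by size, the median move is 1.4 kcal/mol for a barrier and 0.4 kcal/mol for a gap, and eight gaps of ten move by 1.5 kcal/mol or less; the order that is called at B3LYP/def2-SVP, in 113 pairs, stands at B3LYP-D3(BJ)/def2-SVP in 99, is turned round in none and is too close to call in 14; this pair is one of those counted.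

Where a further pair of the class comes in, the estimate of the gap at B3LYP-D3(BJ)/def2-SVP is the gap at B3LYP/def2-SVP, to within 1.5 kcal/mol in eight cases of ten; a barrier by itself moves by 1.4 kcal/mol in the median, at least twice as far as a gap (0.4 kcal/mol); the 1.5 kcal/mol comes from the spread of the gaps' moves and says nothing of the error of either level.

The gap of this pair moves by 0.1 kcal/mol, which lies within the 1.5 kcal/mol that covers eight cases of ten; and the order stands: the lower barrier is the (methoxycarbonyl)methyl member's at B3LYP/def2-SVP and at B3LYP-D3(BJ)/def2-SVP.

How often such an estimate holds was counted on some computed cases of the class; for further cases it may hold less often.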